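What do the calculations find when a ring closure in which every hydrogen stays on its atom is set beside a shift of a hydrogen from one ring carbon to its neighbour, each starting from one molecule?

The two reactions as drawn are `O[C:12]1=[CH:8][CH:2]=[N:3]C1>>O[C:12]12C[N:3]1[CH:2]=[CH:8]2` and `Nc1[nH][cH:9][cH:6][cH:1]1>>N[C+]1N[CH2:9][C-:6]=[CH:1]1`; the first reaction is the ring closure, the second reaction is the hydrogen shift.

The first reaction starts from `O[C:12]1=[CH:8][CH:2]=[N:3]C1`. The molecule is a ring of five members, four carbons and one nitrogen. Going round the ring, C12 bears a hydroxyl group and is drawn with a double bond to C8. C8 is joined by a single bond to C2, and C2 is drawn with a double bond to N3. N3 is joined to an unlabelled methylene carbon, which leads back to C12. C8 and C2 bear one hydrogen each, the methylene carbon bears two, and the hydroxyl oxygen bears one. The nitrogen bears none.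

One bond forms, C12-N3, between two atoms that already share the methylene carbon as a neighbour. No bond breaks. C12-C8 drops to a single bond, C2-C8 rises to a double bond, and C2-N3 drops to a single bond. The product is `O[C:12]12C[N:3]1[CH:2]=[CH:8]2`. The new bond divides the old ring into two rings that share an edge. One is a ring of three members, made of the hydroxyl-bearing carbon, the methylene carbon and the nitrogen. The other is a ring of four members, made of the hydroxyl-bearing carbon, the nitrogen and the two carbons of the new double bond. At the end there is a carbon with four single bonds, none of them to hydrogen, and a nitrogen with three single bonds to carbon, neither of which was there at the start. All five bonds to hydrogen of the starting molecule are found again in the product, on the same atoms.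

All barriers here stand at ωB97M-V/def2-TZVP on geometries from B3LYP-D3(BJ)/def2-SVP in the gas phase; each barrier is counted from the minimum at the reactant end of the path. Temperature 298.15 K; zero-point and thermal terms from a frequency calculation at B3LYP-D3(BJ)/def2-SVP. The barrier of the first reaction, kind by kind, in kcal/mol: 69.0 (electronic energy), 67.1 (with zero-point energy), 67.1 (enthalpy), 67.2 (free energy, harmonic, 1 atm), 67.2 (free energy, low modes after Grimme, 1 M).

The second reaction starts from `Nc1[nH][cH:9][cH:6][cH:1]1`. The molecule is a pyrrole, again a ring of five members with four carbons and one nitrogen, and it bears an amino group on a carbon next to the ring nitrogen. The ring nitrogen bears a hydrogen. On its other side stands C9, then C6, then C1, and C1 leads back to the carbon with the amino group. C9, C6 and C1 bear one hydrogen each, and the hydrogen on C6 is H6. With two hydrogens in the amino group and one on the ring nitrogen, the drawing holds six bonds to hydrogen.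

C6-H6 breaks and C9-H6 forms: H6 moves from C6 to the neighbouring ring carbon C9. C6-C9 drops to a single bond and C1-C6 rises to a double bond. Three of the four named atoms form a ring at the saddle point, and a bond that changes lies outside it. The product is `N[C+]1N[CH2:9][C-:6]=[CH:1]1`. C9 is now a methylene carbon with two hydrogens. C6 bears no hydrogen and is drawn with a negative formal charge. The carbon with the amino group is drawn with a positive formal charge, and it stands between its two nitrogens and C1. The ring of five members is kept.

The barrier of the second reaction, kind by kind, in kcal/mol: 68.5 (electronic energy), 65.3 (with zero-point energy), 65.1 (enthalpy), 65.7 (free energy, harmonic, 1 atm), 65.6 (free energy, low modes after Grimme, 1 M). From 1 atm to 1 M neither free-energy barrier moves: in each reaction one species becomes one saddle point. The low modes' treatment after Grimme moves the first reaction's barrier by 0.0 and the second's by -0.1 kcal/mol in the last step, apart from the standard state.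

Read off the drawings, the two reactions are alike in several things. Each starts from a ring of four carbons and one nitrogen that carries one group bound through oxygen or nitrogen, a hydroxyl group in one and an amino group in the other. Each keeps all its atoms in one molecule, each gains one new bond, and in each the double bonds drawn in the ring change their places. They are unlike in much else. The ring closure ends with two fused rings and with no formal charge, and nothing in it breaks. The hydrogen shift keeps its ring, ends with a pair of formal charges, and a bond from carbon to hydrogen breaks in it.

On the part played by hydrogen, in the second reaction a hydrogen is among the atoms whose bonds form or break, in the first reaction none is; both start from one molecule and end as one. Between the ring closure and the hydrogen shift, in electronic energy the two barriers lie within 1.0 kcal/mol of each other; in free energy (low modes after Grimme, 1 M) the first reaction's is the higher by 1.6 kcal/mol. Placed among other rearrangements whose hydrogens stay on their atoms, -1.9 kcal/mol is the first reaction's zero-point step; the 5,257 reactions from one molecule with no hydrogen among the atoms whose bonds form or break have a median of -1.9, with the first tenth at -3.3 and the last at -0.8 kcal/mol: it lies between the two tenths. H6 travels from C6 to C9, and among the 830 reactions from one molecule, where a hydrogen goes from carbon to carbon, the zero-point step has a median of -3.7 and its first and last tenth at -5.2 and -2.7 kcal/mol: the second reaction's, -3.2 kcal/mol, lies between these two tenths. Side by side, adding zero-point energy moves the second reaction's barrier by -3.2 and the first reaction's by -1.9 kcal/mol: the second reaction's step is the lower by 1.3 kcal/mol. Counting the bonds to hydrogen off the drawings gives five for the hydroxyl compound and six for the pyrrole, and the first reaction has five modes above 2,500 cm-1 in the reactant and five at the saddle point; the second has six and five; in both the first count equals the number of bonds to hydrogen atoms. The bond C6-H6 breaks in the hydrogen shift, and of the two zero-point steps the modes above 2,500 cm-1 give -0.1 in the first reaction and -4.7 kcal/mol in the second, 4.6 kcal/mol apart, the lower in the second reaction; all other modes together give -1.8 in the first and +1.5 kcal/mol in the second. In the calculation, the zero-point step is the lower where a hydrogen is among the atoms whose bonds form or break, as in 79 of 100 pairs of this kind. The modes above 2,500 cm-1 are the stretches of the bonds to hydrogen; in the second reaction the hydrogen whose bond breaks has no such stretch at the saddle point, and that stretch's zero-point energy comes off the barrier.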